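The bonds to be made and broken are read from the labelled reaction `[N-:9]=[N+:7]=[O:5].C[C:8]#[C:1]c1ccccc1F>>C[c:8]1[n:9][n:7][o:5][c:1]1-c1ccccc1F`. As drawn, from left to right, this step is a 1,3-dipolar cycloaddition of nitrous oxide to an alkyne. Two bonds form, O5-C1 and N9-C8, and no bond has to be broken outright. Nitrous oxide, `[N-:9]=[N+:7]=[O:5]`, is a chain of three atoms: O5 stands at one end, N7 at the centre with a formal positive charge, and N9 at the other end with a formal negative charge. The alkyne `C[C:8]#[C:1]c1ccccc1F` joins C1 and C8 by a triple bond. C1, the carbon that takes O5, carries a phenyl ring with a fluorine ortho to the alkyne, and C8, the carbon that takes N9, carries a methyl group. The product `C[c:8]1[n:9][n:7][o:5][c:1]1-c1ccccc1F` is a neutral ring in which O5, N7, N9, C8 and C1 stand in sequence. C1-C8, triple in the alkyne, becomes a ring bond of the product, and O5-N7 and N7-N9, both drawn double in nitrous oxide, become ring bonds as well. Every barrier is taken from the separated molecules; the geometries are those optimised in the gas phase, and a solvent model enters by single-point energies on them; barriers are told in electronic energy, at B3LYP-D3(BJ)/def2-SVP. From the gas phase to a conductor-like polarizable continuum model of toluene this step's barrier goes from 24.8 kcal/mol to 25.6 kcal/mol, and the shift is +0.8 kcal/mol. Looking at all 99 counted steps of this class, the median of the shifts is +1.0 kcal/mol, and +0.8 kcal/mol to +1.3 kcal/mol is the span of eight in ten; this step, itself counted, lies at the lower edge of that span. Turning to a further step of this class, its barrier in the gas phase plus 1.0 kcal/mol stands for the one in the conductor-like model of toluene, in most cases within 0.3 kcal/mol, the span's greatest distance from the median; such a margin leaves the continuum model's own error aside. Carried out on this step, the rule gives 24.8 kcal/mol plus 1.0 kcal/mol, that is 25.8 kcal/mol; computed in the conductor-like model of toluene, the barrier is 25.6 kcal/mol, and that leaves 0.2 kcal/mol, inside the margin; the barrier in the gas phase, left as it is, lies 0.8 kcal/mol from the value computed in the conductor-like model of toluene.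

How often such an estimate holds was counted on some computed cases of the class; for further cases it may hold less often.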